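`c1ccc([N+:5](=[CH2:7])[O-:4])cc1.C[C:9]#[CH:8]`

Notes to self on one series. The one position that varies is the group on N5, and five groups are tried there: phenyl, ethyl, cyclopropyl, allyl and (methoxycarbonyl)methyl. The other molecule stays the same throughout: propyne, `[CH:8]#[C:9]C`, with its methyl group on C9 and its hydrogen on C8.

Take the phenyl member as the model for the step: `c1ccc([N+:5](=[CH2:7])[O-:4])cc1.C[C:9]#[CH:8]>>C[C:9]1=[CH:8][O:4][N:5](c2ccccc2)[CH2:7]1`. All five members run this same step. Two bonds form, C7-C9 and O4-C8, and together they close a ring of five atoms: O4, N5, C7, C9 and C8. C7-N5 drops to a single bond. The triple bond C9-C8 ends up as the double bond of the new ring, as in `C[C:9]1=[CH:8][O:4][N:5](c2ccccc2)[CH2:7]1`. N5-O4 is drawn single on both sides, though the formal plus on N5 and the formal minus on O4 are gone in the drawn product. Every member has a ring of five reacting atoms at the transition state, with C7 and O4 coming from the molecule that carries the group, and C9 and C8 coming from propyne. Ring size and the atoms that take up the new bonds give no way of sorting these members.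

What differs sits on N5, the atom between C7 and O4. N5 gains no new bond of its own. The group is attached right there, inside the ring being built, and its attaching atom is a carbon in all five members. That carbon is two bonds from C7 and two bonds from O4.

Now the groups as drawn. In `[CH2:7]=[N+:5]([O-:4])c1ccccc1` the carbon on N5 belongs to the six-membered ring of the phenyl group, drawn with alternating double bonds. In `[CH2:7]=[N+:5]([O-:4])CC` it is a methylene carrying a methyl group. In `[CH2:7]=[N+:5]([O-:4])C1CC1` it is a carbon of a three-membered ring. Both `C=CC[N+:5](=[CH2:7])[O-:4]` and `[CH2:7]=[N+:5]([O-:4])CC(=O)OC` put a methylene on N5, and the next carbon along carries a double bond: to carbon in the allyl member, to oxygen in the ester of the (methoxycarbonyl)methyl member.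

That sorts the five into three sets: phenyl alone, with a double-bonded carbon directly on N5; ethyl and cyclopropyl, with single bonds throughout the group; allyl and (methoxycarbonyl)methyl, with a double bond one carbon out.

Open questions. How high is each barrier? Do the three sets stay together once the barriers are lined up? And which other quantity moves along with the barrier?

Energies now, with one convention for all of them: unless something else is named, an energy here is an electronic energy at ωB97M-V/def2-TZVP on geometries from B3LYP-D3(BJ)/def2-SVP in the gas phase, and a barrier is counted from the separated molecules. The calculation sets the five members out in rising order of the barrier in electronic energy above the separated molecules at ωB97M-V/def2-TZVP//B3LYP-D3(BJ)/def2-SVP in the gas phase: the phenyl member, 13.0 kcal/mol, and the (methoxycarbonyl)methyl member, 13.3 kcal/mol, about the same; the allyl member, 15.1 kcal/mol; the ethyl member, 16.7 kcal/mol, and the cyclopropyl member, 16.9 kcal/mol, about the same. Across the five that is a range of 3.9 kcal/mol between the lowest and the highest value of the barrier in electronic energy above the separated molecules at ωB97M-V/def2-TZVP//B3LYP-D3(BJ)/def2-SVP in the gas phase in the series.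

Next, the saddle points, one quantity at a time. How long is the forming bond between the two carbons in each member? In rising order of the length of C7-C9 at the transition state: the cyclopropyl member, 2.15 Å; the (methoxycarbonyl)methyl member, 2.19 Å, and the allyl member, 2.19 Å, and the ethyl member, 2.19 Å, and the phenyl member, 2.20 Å, about the same. And the new bond to oxygen? The optimised structures have O4-C8 at 2.16 Å at the transition state of the phenyl member, O4-C8 at 2.12 Å at the transition state of the ethyl member and O4-C8 at 2.12 Å at the transition state of the cyclopropyl member. The remaining two have O4-C8 at 2.13 Å at the transition state of the allyl member and O4-C8 at 2.13 Å at the transition state of the (methoxycarbonyl)methyl member.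

Lengths say where the atoms are; for the bonding itself, bond orders are Wiberg bond orders in the IAO basis, at B3LYP-D3(BJ)/def2-SVP. Where on the path does the saddle point stand? The transition state is early in all five members. How far has each new bond come? C7-C9 stands at 33% of its change in bond order at the transition state of the phenyl member, and O4-C8 stands at 26% of its change in bond order. Moving to the three-membered ring on N5, C7-C9 stands at 37% of its change in bond order at the transition state of the cyclopropyl member, and O4-C8 stands at 29% of its change in bond order. With the ester group one carbon out, C7-C9 stands at 34% of its change in bond order at the transition state of the (methoxycarbonyl)methyl member, and O4-C8 stands at 29% of its change in bond order. The calculation also reports that C7-C9 and O4-C8 are about equally far along at the transition state of the (methoxycarbonyl)methyl member.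

Now the reaction energies, from the separate molecules to the closed ring. The same five members stand in rising order of the reaction energy in electronic energy between the separate, relaxed molecules of the two sides at ωB97M-V/def2-TZVP//B3LYP-D3(BJ)/def2-SVP in the gas phase: the (methoxycarbonyl)methyl member, -51.3 kcal/mol, and the phenyl member, -51.2 kcal/mol, about the same; the allyl member, -48.8 kcal/mol, and the cyclopropyl member, -48.4 kcal/mol, and the ethyl member, -48.0 kcal/mol, about the same. Does the reaction energy go along with the barrier here?

Among the five members, in every pair that differs in both, the lower barrier in electronic energy above the separated molecules at ωB97M-V/def2-TZVP//B3LYP-D3(BJ)/def2-SVP in the gas phase goes with the lower reaction energy between the separate, relaxed molecules of the two sides; in two further pairs the barrier differs though the reaction energy does not.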